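Two bonds have to break in `C[C@:7]12[C@@H]([N+](=O)[O-])[C@H](C(F)(F)F)[C@H:5]([N:2]=[N:9]1)[N:1]=[N:6]2>>C[C:7]1=[N:9][N:2]=[CH:5][C@@H](C(F)(F)F)[C@@H]1[N+](=O)[O-].[N:1]#[N:6]`: C7-N6 and N1-C5. No new bond forms between atoms that were apart; the remaining changes lie in bonds already present. C7-N9 rises to a double bond, C5-N2 rises to a double bond, and N2-N9 drops to a single bond. N6 and N1 leave as `N#N`. The other product, `CC1=NN=C[C@@H](C(F)(F)F)[C@@H]1[N+](=O)[O-]`, is a six-membered ring carrying the methyl, nitro and trifluoromethyl groups.

As drawn, from left to right, this step is a retro-Diels-Alder loss of dinitrogen from the bicyclic adduct of an azine and an alkene.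

What has to be known before anyone quotes a barrier for this step? How high is the saddle point, in which kind of energy is that height counted, and how far does the figure move from one kind to the next? Throughout, the level is ωB97M-V/def2-TZVP//B3LYP-D3(BJ)/def2-SVP in the gas phase and the energies are given in electronic energy, unless something else is named; a barrier is counted from the reactant at its lowest located minimum.

Start with the bare electronic energy: the calculation finds a barrier of 11.1 kcal/mol in electronic energy above the reactant at its lowest located minimum at ωB97M-V/def2-TZVP//B3LYP-D3(BJ)/def2-SVP in the gas phase. What does zero-point energy do to that height? With it included, the step has a barrier of 9.3 kcal/mol in electronic energy with zero-point energy above the reactant at its lowest located minimum at ωB97M-V/def2-TZVP//B3LYP-D3(BJ)/def2-SVP in the gas phase. And how large is that correction taken alone? Going from electronic energy to electronic energy with zero-point energy at B3LYP-D3(BJ)/def2-SVP in the gas phase lowers the barrier, counted from the reactant at its lowest located minimum, by 1.8 kcal/mol.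

What of enthalpy? Here the step carries a barrier of 9.5 kcal/mol in enthalpy above the reactant at its lowest located minimum at ωB97M-V/def2-TZVP//B3LYP-D3(BJ)/def2-SVP in the gas phase. The next question concerns free energy, and the harmonic treatment brings a barrier of 9.0 kcal/mol in free energy (harmonic, 1 atm) above the reactant at its lowest located minimum at ωB97M-V/def2-TZVP//B3LYP-D3(BJ)/def2-SVP in the gas phase.

The soft vibrations still need a closer look. The treatment of low modes after Grimme places each vibration's entropy between that of a harmonic oscillator and that of a free rotor, the softer the vibration the closer to the rotor, and keeps zero-point energy and enthalpy harmonic. With that treatment, the step shows a barrier of 9.0 kcal/mol in free energy (low modes after Grimme, 1 atm) above the reactant at its lowest located minimum at ωB97M-V/def2-TZVP//B3LYP-D3(BJ)/def2-SVP in the gas phase.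

What remains open is the standard state. For the molar standard state, the harmonic treatment has a barrier of 9.0 kcal/mol in free energy (harmonic, 1 M) above the reactant at its lowest located minimum at ωB97M-V/def2-TZVP//B3LYP-D3(BJ)/def2-SVP in the gas phase. The low-mode treatment, in the same standard state, has a barrier of 9.0 kcal/mol in free energy (low modes after Grimme, 1 M) above the reactant at its lowest located minimum at ωB97M-V/def2-TZVP//B3LYP-D3(BJ)/def2-SVP in the gas phase.

Where does the step lead? The path shows a -37.9 kcal/mol reaction energy in electronic energy between the minima at the two ends of the path at B3LYP-D3(BJ)/def2-SVP in the gas phase. The step has a -39.8 kcal/mol reaction energy in electronic energy between the minima at the two ends of the path at ωB97M-V/def2-TZVP//B3LYP-D3(BJ)/def2-SVP in the gas phase.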